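Let us begin with what you can read off the drawings. The diene is `N#C[C:2]1=[CH:1][CH:5]=[CH:4]C1`, a five-membered carbon ring with two double bonds, C1-C2 and C4-C5, joined through C5-C1. Which group sits on a reacting atom? The cyano group, on C2; C4 at the other end carries only a hydrogen, and a methylene group links C2 and C4 round the back. The partner is `FC(F)(F)[CH:7]=[O:3]`, an aldehyde whose carbonyl carbon C7 bears the trifluoromethyl group and is double-bonded to O3.

Now look at the product, `N#C[C@@:2]12C[C@@H:4]([CH:5]=[CH:1]1)[C@H:7](C(F)(F)F)[O:3]2`. Which bonds are new? C4-C7 forms and C2-O3 forms, so the oxygen ends up on the carbon that holds the cyano group. C4-C5 drops to a single bond, C1-C2 drops to a single bond, C7-O3 drops to a single bond, and C5-C1 rises to a double bond. At the saddle point the reacting atoms form a ring of six atoms, and its shape is exo. That saddle point and the minima on both sides of it were optimised at B3LYP-D3(BJ)/def2-SVP; every other level is a single point on those structures.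

How high is the barrier, and how does the number differ from one level to another? You need a convention before any energy: barriers are counted from the separated molecules; unless something else is named they are given in electronic energy, in the gas phase, at B3LYP-D3(BJ)/def2-SVP.

Take the shifts before the barriers. In the calculation, set against B3LYP-D3(BJ)/def2-SVP, M06-2X/6-31G(d)//B3LYP-D3(BJ)/def2-SVP raises the barrier, counted from the separated molecules, by 1.2 kcal/mol, both in electronic energy in the gas phase. With the other basis set under this name, set against B3LYP-D3(BJ)/def2-SVP, M06-2X/def2-TZVP//B3LYP-D3(BJ)/def2-SVP raises the barrier, counted from the separated molecules, by 5.7 kcal/mol, both in electronic energy in the gas phase. What about the remaining three levels? Set against B3LYP-D3(BJ)/def2-SVP, ωB97X-D/def2-SVP//B3LYP-D3(BJ)/def2-SVP raises the barrier, counted from the separated molecules, by 2.8 kcal/mol, both in electronic energy in the gas phase. Next in line, set against B3LYP-D3(BJ)/def2-SVP, ωB97X-D/6-311+G(d,p)//B3LYP-D3(BJ)/def2-SVP raises the barrier, counted from the separated molecules, by 5.3 kcal/mol, both in electronic energy in the gas phase. Finally, set against B3LYP-D3(BJ)/def2-SVP, ωB97X-D/def2-TZVP//B3LYP-D3(BJ)/def2-SVP raises the barrier, counted from the separated molecules, by 7.4 kcal/mol, both in electronic energy in the gas phase.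

And the barriers themselves? For this one saddle point, the barrier in electronic energy above the separated molecules in the gas phase, always with the saddle point and the minima on both sides as optimised at B3LYP-D3(BJ)/def2-SVP, comes to 13.0 kcal/mol at B3LYP-D3(BJ)/def2-SVP, 14.2 kcal/mol at M06-2X/6-31G(d), 18.7 kcal/mol at M06-2X/def2-TZVP, 18.3 kcal/mol at ωB97X-D/6-311+G(d,p), 15.8 kcal/mol at ωB97X-D/def2-SVP and 20.4 kcal/mol at ωB97X-D/def2-TZVP.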